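`CC(=O)/[CH:2]=[N+:9](/C)[O-:3].COC[N:1]=[CH2:5]>>COC[N:1]1[C@H:2](C(C)=O)[N:9](C)[O:3][CH2:5]1`

`C=C/[CH:2]=[N+:9](/C)[O-:3].COC[N:1]=[CH2:5]>>C=C[C@H:2]1[N:9](C)[O:3][CH2:5][N:1]1COC`

Taken from left to right as drawn, the one reaction is a 1,3-dipolar cycloaddition of a nitrone to an imine and so is the other.

One group separates these two reactions: the acetyl member has an acetyl group on C2 of the nitrone, and the vinyl member has a vinyl group there. On the left-hand side of each reaction stand two separate molecules. One is the nitrone, with C2 double-bonded to N9, a methyl group on N9, and O3 also on N9; N9 carries a plus charge and O3 a minus charge. The other is the imine, with N1 double-bonded to C5, a methylene end, and a methoxymethyl group on N1. On the right-hand side stands a single molecule with a ring of five atoms, reading round the ring N1, C2, N9, O3, C5, and with no formal charges. Two bonds are new in both reactions: C2-N1 forms and O3-C5 forms. C2-N9 drops to a single bond, and N1-C5 drops to a single bond. The changed group sits directly on C2 on both sides. On the left-hand side, C2 is a carbon of the C2-N9 double bond. On the right-hand side, C2 is a ring carbon bonded to N1 and N9.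

A reaction energy is, for both members, the difference between the separate, relaxed molecules of the two sides, left-hand side subtracted from right-hand side; a difference of 1.0 kcal/mol or less is too close to call; above that, the lower reaction energy is the more negative or less positive one; the structures of reactants and products were optimised once, at B3LYP-D3(BJ)/def2-SVP, and both levels use them; the four reaction energies are electronic energies, computed for the gas phase.

At M06-2X/def2-TZVP, -27.0 kcal/mol is computed as the reaction energy of the acetyl member, -21.7 kcal/mol as that of the vinyl member: a difference of 5.3 kcal/mol, and the acetyl member lies lower.

The reaction energies at ωB97M-V/def2-TZVP are -27.8 kcal/mol (the acetyl member) and -23.0 kcal/mol (the vinyl member): a difference of 4.8 kcal/mol, and the acetyl member lies lower.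

The difference, the vinyl member's reaction energy less the acetyl member's, is what a formal exchange would cost or give: the vinyl member's reaction forwards together with the acetyl member's backwards.

Putting ωB97M-V/def2-TZVP in place of M06-2X/def2-TZVP shifts the acetyl member's reaction energy by -0.8 kcal/mol and the vinyl member's by -1.3 kcal/mol; the difference reads +5.3 kcal/mol at M06-2X/def2-TZVP and +4.8 kcal/mol at ωB97M-V/def2-TZVP and so changes by 0.5 kcal/mol.

In this class, where 30 pairs of 44 reactions are counted, by size, reaction energies shift by 0.4 kcal/mol in the median and differences change by 0.4 kcal/mol; eight in ten differences change by no more than 0.6 kcal/mol; 23 pairs can be ranked at M06-2X/def2-TZVP, and at ωB97M-V/def2-TZVP the ranking is unchanged in 23, reversed in none and lost, as too close, in none; that count includes this pair.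

If a further pair from the class is to be judged, the difference at M06-2X/def2-TZVP serves as the estimate at ωB97M-V/def2-TZVP, to within 0.6 kcal/mol eight times out of ten; in 23 of the 23 ranked pairs the lower member stays the same; for a single reaction energy the median shift, 0.4 kcal/mol, is not above the 0.4 kcal/mol by which a difference changes; what is measured is the change of level, not the error of either level.

This pair's own difference changes by 0.5 kcal/mol between the two settings, within the rule's 0.6 kcal/mol; and the acetyl member keeps the lower reaction energy from M06-2X/def2-TZVP to ωB97M-V/def2-TZVP.

How often such an estimate holds was counted on some computed cases of the class; for further cases it may hold less often.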